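`CCc1cccc([C:8]#[N+:9][S-:7])c1.N#C[C:5]#[C:1]C#N`

Start with what hangs on the reacting atoms. On one side, a phenyl ring with a meta ethyl group sits on C8, C8 is triply bound to the positively charged N9, and S7 carries the negative charge at the end of the chain. On the other side, C1 and C5 are the two alkyne carbons, and each bears one cyano group. The drawing reads `CCc1cccc([C:8]#[N+:9][S-:7])c1.N#C[C:5]#[C:1]C#N>>CCc1cccc(-[c:8]2[n:9][s:7][c:1](C#N)[c:5]2C#N)c1`. C8-C5 and S7-C1 are the new bonds, and the aryl ring stays on C8. The new ring has five atoms: sulfur, nitrogen and three carbons. As drawn, from left to right, this step is a 1,3-dipolar cycloaddition of a nitrile sulfide to an alkyne.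

The forecaster reasoned that the dipole was high in energy and weakly bound. It expected the two cyano groups to pull the alkyne's orbitals down, so that the sulfur end would interact well with it. It guessed that the linear alkyne would need little bending. The forecaster concluded that the barrier should be low. The forecaster also reasoned that the two partners would trade their pi systems for two new sigma bonds and a conjugated ring. The forecaster expected a strongly negative reaction energy from this trade.

Now for the climb itself, and first the convention: barriers are counted from the separated molecules; unless something else is named they are given in electronic energy, in the gas phase, at ωB97M-V/def2-TZVP//B3LYP-D3(BJ)/def2-SVP. For this step the calculation finds a barrier of 2.4 kcal/mol in electronic energy above the separated molecules at ωB97M-V/def2-TZVP//B3LYP-D3(BJ)/def2-SVP in the gas phase. The blind forecast of 7.0 kcal/mol for the barrier in electronic energy above the separated molecules at ωB97M-V/def2-TZVP//B3LYP-D3(BJ)/def2-SVP in the gas phase came out 4.6 kcal/mol too high.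

Next in line stands a barrier of 2.8 kcal/mol in electronic energy with zero-point energy above the separated molecules at ωB97M-V/def2-TZVP//B3LYP-D3(BJ)/def2-SVP in the gas phase. Enthalpy gives a barrier of 2.4 kcal/mol in enthalpy above the separated molecules at ωB97M-V/def2-TZVP//B3LYP-D3(BJ)/def2-SVP in the gas phase.

The free energy of activation is the free-energy gap between the saddle point and the starting point, the quantity a rate depends on. The harmonic treatment gives a barrier of 14.3 kcal/mol in free energy (harmonic, 1 atm) above the separated molecules at ωB97M-V/def2-TZVP//B3LYP-D3(BJ)/def2-SVP in the gas phase. Handling the low modes after Grimme gives a barrier of 14.9 kcal/mol in free energy (low modes after Grimme, 1 atm) above the separated molecules at ωB97M-V/def2-TZVP//B3LYP-D3(BJ)/def2-SVP in the gas phase. On the other standard state, the harmonic figure is a barrier of 12.4 kcal/mol in free energy (harmonic, 1 M) above the separated molecules at ωB97M-V/def2-TZVP//B3LYP-D3(BJ)/def2-SVP in the gas phase. The low-mode treatment there gives a barrier of 13.0 kcal/mol in free energy (low modes after Grimme, 1 M) above the separated molecules at ωB97M-V/def2-TZVP//B3LYP-D3(BJ)/def2-SVP in the gas phase.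

All of these start from the molecules apart. The other starting point is the complex of the two partners. From there the calculation puts the climb at a barrier of 8.4 kcal/mol in electronic energy above the complex of the two partners at ωB97M-V/def2-TZVP//B3LYP-D3(BJ)/def2-SVP in the gas phase. The free-energy count from that same complex shows a barrier of 9.5 kcal/mol in free energy (low modes after Grimme, 1 M) above the complex of the two partners at ωB97M-V/def2-TZVP//B3LYP-D3(BJ)/def2-SVP in the gas phase.

Now to where the step leads. The isolated molecules show a -88.4 kcal/mol reaction energy in electronic energy between the separate, relaxed molecules of the two sides at ωB97M-V/def2-TZVP//B3LYP-D3(BJ)/def2-SVP in the gas phase. The blind forecast of -72.0 kcal/mol for the reaction energy in electronic energy between the separate, relaxed molecules of the two sides at ωB97M-V/def2-TZVP//B3LYP-D3(BJ)/def2-SVP in the gas phase came out 16.4 kcal/mol too high. The path itself shows a -82.3 kcal/mol reaction energy in electronic energy between the minima at the two ends of the path at ωB97M-V/def2-TZVP//B3LYP-D3(BJ)/def2-SVP in the gas phase.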